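`Cl[C:2]#[N+:1][O-:6].C1C[C:8](=[O:5])C1`

Chlorine is the one substituent on C2, the carbon end of the nitrile oxide `Cl[C:2]#[N+:1][O-:6]`; the other neighbour of C2 is N1, which carries a formal positive charge and is bonded to O6, which carries a formal negative charge. Two methylene groups flank C8, the carbonyl carbon of cyclobutanone `C1C[C:8](=[O:5])C1`, and a third methylene group closes the four-membered ring behind them; C8 bears no hydrogen, and O5 is bonded to C8 alone. Written out with its labels, the reaction is `Cl[C:2]#[N+:1][O-:6].C1C[C:8](=[O:5])C1>>Cl[C:2]1=[N:1][O:6][C:8]2(CCC2)[O:5]1`. As drawn, from left to right, this step is a 1,3-dipolar cycloaddition of a nitrile oxide to a carbonyl group.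

The nitrile oxide brings the three-atom chain C2, N1, O6, and the ketone brings the two atoms C8 and O5. Two bonds form, one at each end of that chain: C2-O5 joins the carbon end of the nitrile oxide to the carbonyl oxygen, and O6-C8 joins its oxygen end to the carbonyl carbon. C2-N1 drops from a triple to a double bond, and O5-C8 drops to a single bond. At the saddle point these reacting atoms form a ring of five atoms. No new bond reaches the chlorine atom or any methylene carbon. The product `Cl[C:2]1=[N:1][O:6][C:8]2(CCC2)[O:5]1` holds a new five-membered ring made of C2, N1, O6, C8 and O5, and carries no formal charge. C2 now bears chlorine, a double bond to N1 and a single bond to O5. C8 now bears O5, O6 and the two flanking methylene groups, so it is a spiro centre shared by the new ring and the four-membered ring.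

Counted from the separated molecules: electronic energies, gas phase, geometries from B3LYP-D3(BJ)/def2-SVP throughout. This step's barrier reads 8.4 kcal/mol at B3LYP-D3(BJ)/def2-SVP and 10.5 kcal/mol at ωB97M-V/def2-TZVP, a move by +2.1 kcal/mol. For that change the class's median is +2.2 kcal/mol over 47 steps computed alike; eight of ten lie between +1.5 kcal/mol and +3.0 kcal/mol; this step lies inside that span. Add the class's median to a barrier at B3LYP-D3(BJ)/def2-SVP: in eight of ten or more of these steps the sum lay within 0.8 kcal/mol of the barrier at ωB97M-V/def2-TZVP; on a next step of the class allow for as much. For this step too the sum came within the allowance: 10.6 kcal/mol, 0.1 kcal/mol from its barrier at ωB97M-V/def2-TZVP; without the median added the miss is 2.1 kcal/mol; this step is itself among the 47 steps counted.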